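Exam question: for the step `N#CC[C:8]#[N+:9][S-:3].C/[CH:6]=[N:4]/c1ccc(Cl)cc1>>C[C@@H:6]1[S:3][N:9]=[C:8](CC#N)[N:4]1c1ccc(Cl)cc1`, which bonds change, how far have they come at the transition state, and how high is the barrier?

The answer opens with the frontier orbitals, and with the names of the two molecules: partner A is `N#CC[C:8]#[N+:9][S-:3]`, which bears S3, C8 and N9, and partner B is `C/[CH:6]=[N:4]/c1ccc(Cl)cc1`, which bears N4 and C6. Partner A has the HOMO of partner A at -6.3 eV at B3LYP-D3(BJ)/def2-SVP and the LUMO of partner A at -1.1 eV at B3LYP-D3(BJ)/def2-SVP. Partner B has the HOMO of partner B at -6.2 eV at B3LYP-D3(BJ)/def2-SVP and the LUMO of partner B at -1.2 eV at B3LYP-D3(BJ)/def2-SVP. Which pairing of filled and empty orbital offers the narrower gap? The gap from the HOMO of partner A to the LUMO of partner B at B3LYP-D3(BJ)/def2-SVP, 5.1 eV, and the gap from the HOMO of partner B to the LUMO of partner A at B3LYP-D3(BJ)/def2-SVP, 5.1 eV, are about the same.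

Next come the drawn structures. As drawn, from left to right, this step is a 1,3-dipolar cycloaddition of a nitrile sulfide to an imine. In partner A, C8 carries a cyanomethyl group and a triple bond to N9, and N9 bears S3, with a formal positive charge on N9 and a formal negative charge on S3. In partner B, C6 carries a methyl group and a double bond to N4, and N4 carries the chlorophenyl ring. Two bonds form, C8-N4 and S3-C6. The C8-N9 triple bond becomes a double bond, and N4-C6 drops to a single bond. The product holds a five-membered ring. Two questions are open: how far have these bonds come at the saddle point, and what does reaching it cost?

Start with the geometry. The optimised structure has 2.03 Å for C8-N4 and 2.84 Å for S3-C6 at the transition state. The finished ring has a C8-N4 distance of 1.38 Å at the product end of the path and an S3-C6 distance of 1.87 Å. The motion across the saddle point comes next: the transition state has a single imaginary frequency of 321i cm-1, and of the stretching of the two forming bonds in the imaginary mode, C8-N4 makes up 86%.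

Bond orders are Wiberg bond orders in the IAO basis and charges are IAO charges, at B3LYP-D3(BJ)/def2-SVP. The two new bonds show a bond order of 0.33 for C8-N4 at the transition state and a bond order of 0.21 for S3-C6. The two drawn multiple bonds stand at a bond order of 2.19 for C8-N9 and a bond order of 1.65 for N4-C6. Where between reactant and product does the saddle point lie? C8-N4 has covered 28% of the way to its product bond order, and S3-C6 has covered 21% of the way to its product bond order. On average the two forming bonds stand at 25% of their change in bond order, and this is an early transition state.

What do the charges do on the two atoms of the new bond C8-N4? Atom N4 carries a charge of -0.29 e on N4 at the reactant end of the path and a charge of -0.25 e on N4 at the transition state. Atom C8 carries a charge of 0.13 e on C8 at the reactant end of the path and a charge of 0.16 e on C8 at the transition state.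

Now the energies: the level is PBE0-D3(BJ)/def2-SVP//B3LYP-D3(BJ)/def2-SVP in the gas phase and the energies are given in electronic energy, unless something else is named; a barrier is counted from the separated molecules. What does it cost to bend each partner into its shape at the saddle point? The electronic distortion energy of partner A at B3LYP-D3(BJ)/def2-SVP in the gas phase, 14.7 kcal/mol, is larger than that of partner B, 2.8 kcal/mol. Against this cost stands an electronic interaction energy of -22.6 kcal/mol between the two distorted partners at the transition state at B3LYP-D3(BJ)/def2-SVP in the gas phase.

How high is the barrier? The calculation has a barrier in electronic energy above the separated molecules at PBE0-D3(BJ)/def2-SVP//B3LYP-D3(BJ)/def2-SVP in the gas phase that comes to -5.4 kcal/mol. A second count gives a barrier in electronic energy above the complex of the two partners at PBE0-D3(BJ)/def2-SVP//B3LYP-D3(BJ)/def2-SVP in the gas phase that comes to 8.3 kcal/mol. The depth of the complex is no sharp number here: in a double-zeta basis close partners borrow each other's basis functions, and that lowers both the complex and the transition state by a few kcal/mol against the separated molecules. The separated molecules first bind to a complex that lies 13.7 kcal/mol below them; the saddle point lies above that complex and below the separated molecules: hence the minus sign.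

Where does the step end? It ends with a -55.5 kcal/mol reaction energy in electronic energy between the separate, relaxed molecules of the two sides at PBE0-D3(BJ)/def2-SVP//B3LYP-D3(BJ)/def2-SVP in the gas phase.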